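`CC[N:5]=[N+:9]=[N-:1].FC(F)(F)OC[C:8]#[CH:4]>>CC[n:5]1[n:9][n:1][c:8](COC(F)(F)F)[cH:4]1`

`CC[N:5]=[N+:9]=[N-:1].CCCC[C:8]#[CH:4]>>CCCC[c:8]1[n:1][n:9][n:5](CC)[cH:4]1`

The two reactions drawn here belong to one class: read from left to right, each is a 1,3-dipolar cycloaddition of an azide to an alkyne.

The single change between the two structures lies in the alkyne: the trifluoromethoxy member carries a trifluoromethoxy group where the propyl member carries a propyl group. The azide partner is ethyl azide in both, with the ethyl group on N5, the positive formal charge on the middle atom N9 and the negative one on the end atom N1. Each alkyne is terminal: C4 carries a hydrogen, and C8 carries a methylene group. The changed group hangs on that methylene, so it sits one atom away from C8, on no atom that gains a bond but on a neighbour of one. In both reactions two new bonds form, N5-C4 and N1-C8, and no bond breaks as drawn. N5, N9 and N1 stay linked in a chain, C4 stays linked to C8, and these five atoms close a five-membered ring. The products are triazoles. The ethyl group stands on N5, a hydrogen stands on C4, and C8 bears the methylene with its group, trifluoromethoxy in one product and propyl in the other. N1 and N9 carry no substituent.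

Each structure is the one optimised at B3LYP-D3(BJ)/def2-SVP, whatever the level of its energy; at 1.0 kcal/mol or less a gap counts as too close to call; every barrier below is an electronic energy in the gas phase; the zero of both barriers is the separated molecules.

The barriers at B3LYP/def2-SVP are 16.5 kcal/mol for the trifluoromethoxy member and 19.6 kcal/mol for the propyl member; the gap is 3.1 kcal/mol, and the lower barrier is the trifluoromethoxy member's.

At B3LYP-D3(BJ)/def2-SVP the barrier is 11.1 kcal/mol for the trifluoromethoxy member and 14.7 kcal/mol for the propyl member; between the two lies a gap of 3.6 kcal/mol, the trifluoromethoxy member being the lower.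

With the change of level the trifluoromethoxy member's barrier moves by -5.4 kcal/mol and the propyl member's by -4.9 kcal/mol; taken as the propyl member's barrier less the trifluoromethoxy member's, the gap is +3.1 kcal/mol at B3LYP/def2-SVP and +3.6 kcal/mol at B3LYP-D3(BJ)/def2-SVP, a move of 0.5 kcal/mol.

Taking the counted pairs of the class together, 420 pairs of 327 reactions, a single barrier moves by a median of 6.4 kcal/mol, the gap of a pair by a median of 0.6 kcal/mol, signs left aside; eight of ten gaps keep within 1.4 kcal/mol; where the gap is called at B3LYP/def2-SVP, in 213 pairs, the order holds at B3LYP-D3(BJ)/def2-SVP in 163, turns in 7 and is too close to call in 43; the count holds this pair too.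

Turning to a further pair of the class, the gap at B3LYP/def2-SVP stands for the gap at B3LYP-D3(BJ)/def2-SVP, give or take 1.4 kcal/mol in eight cases of ten; a barrier by itself moves by 6.4 kcal/mol in the median, at least twice as far as a gap (0.6 kcal/mol); none of these numbers says how accurate either level is.

Here the gap moves by 0.5 kcal/mol and so lies within the 1.4 kcal/mol that eight of ten keep; the trifluoromethoxy member has the lower barrier at B3LYP/def2-SVP and at B3LYP-D3(BJ)/def2-SVP alike: the order holds.

How often such an estimate holds was counted on some computed cases of the class; for further cases it may hold less often.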